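In `COC(=O)[C@@H]1[C@@H](S(C)(=O)=O)[C@@H:4]2[N:8]=[N:7][C@@:5]1(C)[N:6]=[N:3]2>>COC(=O)[C@@H]1[C@@H](S(C)(=O)=O)[CH:4]=[N:8][N:7]=[C:5]1C.[N:3]#[N:6]`, the bonds that have to be broken are C5-N6 and N3-C4, and no two atoms that stand apart on the left are joined on the right. As drawn, from left to right, this step is a retro-Diels-Alder loss of dinitrogen from the bicyclic adduct of an azine and an alkene.

The reactant `COC(=O)[C@@H]1[C@@H](S(C)(=O)=O)[C@H:4]2[N:3]=[N:6][C@:5]1(C)[N:7]=[N:8]2` is a bicycle with two bridgehead carbons, C4 and C5, and three bridges of two atoms each. One bridge is the pair N3 and N6, joined by a double bond, with N3 on C4 and N6 on C5. A second is the pair N7 and N8, also joined by a double bond, with N8 on C4 and N7 on C5. The third is a pair of singly bonded ring carbons: the one bonded to C4 bears a methylsulfonyl group, and the one bonded to C5 bears a methyl ester group. C4 carries a hydrogen and C5 a methyl group.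

The right side holds two molecules. Dinitrogen, `[N:3]#[N:6]`, contains N3 and N6, and N6-N3 is drawn there as a triple bond. The other product, `COC(=O)[C@H]1[C:5](C)=[N:7][N:8]=[CH:4][C@@H]1S(C)(=O)=O`, is a monocycle of six ring atoms, four carbons and two adjacent nitrogens. In this ring C4-N8 rises to a double bond and C5-N7 rises to a double bond, while N8-N7 drops to a single bond. C4 and C5 each have four neighbours in the reactant and three in the product.

Each reaction energy is taken between the separate, relaxed molecules of the two sides; one set of geometries, optimised at B3LYP-D3(BJ)/def2-SVP, serves both levels; the energies are electronic, in the gas phase. For this step the calculation gives a reaction energy of -40.5 kcal/mol at M06-2X/def2-TZVP and of -38.0 kcal/mol at ωB97M-V/def2-TZVP, a shift of +2.5 kcal/mol. Within the class, over 538 counted steps, the median shift is +2.1 kcal/mol, with eight of ten between +1.8 kcal/mol and +2.5 kcal/mol; this step, one of those counted, lies at the upper end of that span. On a further step of the class, add 2.1 kcal/mol to its reaction energy at M06-2X/def2-TZVP to estimate the one at ωB97M-V/def2-TZVP, give or take 0.4 kcal/mol (how far that span reaches from its median); the margin tells how well the one level can stand in for the other in this class, not how accurate either is. Worked on this step, -40.5 kcal/mol plus 2.1 kcal/mol makes -38.4 kcal/mol; the value computed at ωB97M-V/def2-TZVP is -38.0 kcal/mol; the difference, 0.4 kcal/mol, is inside the margin.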